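Start with what hangs on the ring in `O=[c:3]1[o:1][c:8](-c2ccc(Oc3ccccc3)cc2)[n:9][s:5]1>>O=[C:3]=[O:1].c1ccc(Oc2ccc([C:8]#[N+:9][S-:5])cc2)cc1`. C8 carries a para-phenoxyphenyl group: a six-membered carbon ring joined straight to C8, with a phenoxy group on the position opposite. C3 carries the carbonyl oxygen, which stands outside the ring and has no label. The starting material is a five-membered ring of one oxygen, one sulfur, one nitrogen and two carbons. Walk round it: C3 is joined to O1, O1 to C8, C8 to N9, N9 to S5, and S5 back to C3. So C3 has three heteroatoms as neighbours, and C8 has O1, N9 and the aryl group.

Now read the product side. One product is carbon dioxide, and its two oxygens are O1 and the carbonyl oxygen, both on C3. That unit can only leave if the ring gives it up at two places. C8-O1 breaks, and S5-C3 breaks. No new bond forms between atoms that were apart in the ring. What stays behind is the open chain of C8, N9 and S5, with the aryl group still on C8. That fragment is a nitrile sulfide, drawn with a formal plus charge on N9 and a formal minus charge on S5. The nitrogen-sulfur link survives as drawn, and nothing changes in the two six-membered carbon rings or at the ether oxygen between them.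

How high is the barrier to this fragmentation? No structure was relaxed in a solvent: each number there rests on single points at the gas-phase geometries and is set against the gas phase; energies are electronic, at B3LYP-D3(BJ)/def2-SVP, the barrier counted from the minimum at the reactant end of the path; 0.5 kcal/mol or less counts as about the same. The calculation gives the step a barrier of 33.4 kcal/mol in the gas phase. The conductor-like model lowers the barrier by 1.7 kcal/mol in acetonitrile and lowers it by 0.9 kcal/mol in toluene. SMD lowers the barrier by 2.0 kcal/mol in acetonitrile and lowers it by 1.2 kcal/mol in toluene. For each solvent the two continuum models, the conductor-like one and SMD, give barriers within 0.5 kcal/mol of each other. By charge is meant the IAO charge. The labelled atoms are the ring atoms as drawn, O1, C3, S5, N9 and C8: C8-O1 and S5-C3 break, C3-O1 rises to a double bond, and C8-N9 is drawn as a triple bond in the product. At the transition state the labelled atoms bear 0.20 e less charge, signs aside, than at the reactant end of the path. Take 100 steps computed alike whose labelled atoms bear over 0.10 e less charge, signs aside, at the transition state: acetonitrile in the conductor-like model lowers the barrier in 31 of them, leaves it about the same in 35 and raises it in 34; this step is among the 31 with the lower barrier; in SMD acetonitrile lowers this step's barrier. With the geometries unchanged, a better level, ωB97M-V/def2-TZVP, gives this step a gas-phase barrier of 40.4 kcal/mol.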